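Bonds to settle in `C1CC1[NH+:4](C1CC1)[BH3-:3].C[CH:8]=[O:9]>>C1CC1[N:4](C1CC1)[BH2:3].C[CH2:8][OH:9]`: H4-O9 and H3-C8 form, H4-N4 and B3-H3 break. C8-O9 drops to a single bond. The step drawn here, read from left to right, is a transfer of two hydrogens from an amine borane to a carbonyl group. H4 travels from N4 to O9, and H3 travels from B3 to C8. In `[BH3-:3][NH+:4](C1CC1)C1CC1`, N4 carries a formal plus charge and B3 a formal minus charge; in `BN(C1CC1)C1CC1`, both atoms are drawn neutral. Both three-membered rings pass through the step as drawn.

What I want pinned down for the saddle point: how high is "the barrier"? Which kind of energy does a given number belong to, and from which zero is it counted?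

Convention for everything below: unless something else is named, an energy here is an electronic energy at ωB97M-V/def2-TZVP on geometries from B3LYP-D3(BJ)/def2-SVP in the gas phase, and a barrier is counted from the separated molecules. In the calculation, the bare step has a barrier of 3.4 kcal/mol in electronic energy above the separated molecules at ωB97M-V/def2-TZVP//B3LYP-D3(BJ)/def2-SVP in the gas phase.

What happens once vibrations come in? The zero-point entry for the step is a barrier of 3.3 kcal/mol in electronic energy with zero-point energy above the separated molecules at ωB97M-V/def2-TZVP//B3LYP-D3(BJ)/def2-SVP in the gas phase. Going from electronic energy to electronic energy with zero-point energy at B3LYP-D3(BJ)/def2-SVP in the gas phase moves the barrier, counted from the separated molecules, by 0.1 kcal/mol, which counts as about the same.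

Next on the ladder comes enthalpy. The enthalpy of activation is the heat taken up at constant pressure in going from the reactants to the transition state. For this step, the entry is a barrier of 2.4 kcal/mol in enthalpy above the separated molecules at ωB97M-V/def2-TZVP//B3LYP-D3(BJ)/def2-SVP in the gas phase.

The next stop is free energy, where the step has a barrier of 15.8 kcal/mol in free energy (harmonic, 1 atm) above the separated molecules at ωB97M-V/def2-TZVP//B3LYP-D3(BJ)/def2-SVP in the gas phase. Going from electronic energy to free energy (harmonic, 1 atm) at B3LYP-D3(BJ)/def2-SVP in the gas phase raises the barrier, counted from the separated molecules, by 12.4 kcal/mol.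

How much hangs on the low modes? With their treatment changed, the entry is a barrier of 16.3 kcal/mol in free energy (low modes after Grimme, 1 atm) above the separated molecules at ωB97M-V/def2-TZVP//B3LYP-D3(BJ)/def2-SVP in the gas phase.

And the standard state? For the other one, I note a barrier of 13.9 kcal/mol in free energy (harmonic, 1 M) above the separated molecules at ωB97M-V/def2-TZVP//B3LYP-D3(BJ)/def2-SVP in the gas phase and a barrier of 14.4 kcal/mol in free energy (low modes after Grimme, 1 M) above the separated molecules at ωB97M-V/def2-TZVP//B3LYP-D3(BJ)/def2-SVP in the gas phase.

All of that starts from the separated molecules. Now the second zero. Here the step has a barrier of 14.8 kcal/mol in electronic energy above the complex of the two partners at ωB97M-V/def2-TZVP//B3LYP-D3(BJ)/def2-SVP in the gas phase. The enthalpy count comes to a barrier of 12.1 kcal/mol in enthalpy above the complex of the two partners at ωB97M-V/def2-TZVP//B3LYP-D3(BJ)/def2-SVP in the gas phase. The free-energy count comes to a barrier of 15.9 kcal/mol in free energy (harmonic, 1 atm) above the complex of the two partners at ωB97M-V/def2-TZVP//B3LYP-D3(BJ)/def2-SVP in the gas phase.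

How far apart do the two zeros lie in the calculation behind the geometries? Counted from the complex of the two partners the barrier in electronic energy at B3LYP-D3(BJ)/def2-SVP in the gas phase is 14.7 kcal/mol higher than counted from the separated molecules. Keep basis-set superposition in mind: with a double-zeta basis, partners that sit close use each other's basis functions, so the complex and the saddle point both come out a few kcal/mol too low relative to the separated molecules.

Now, where the step leads. The step has a -15.5 kcal/mol reaction energy in electronic energy between the minima at the two ends of the path at ωB97M-V/def2-TZVP//B3LYP-D3(BJ)/def2-SVP in the gas phase. The path shows a -15.4 kcal/mol reaction energy in electronic energy between the minima at the two ends of the path at B3LYP-D3(BJ)/def2-SVP in the gas phase.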